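When people quote "the barrier" of this step, which number do they mean, given that one saddle point can carry several?

Begin with the bonds that have to be made and broken, and read them from the drawing: `COc1ccccc1[N+:8]([CH-:2][C:6](C)=[CH2:3])=[CH2:5]>>COc1ccccc1[N:8]1[CH:2]=[C:6](C)[CH2:3][CH2:5]1`. One new bond appears, C5-C3, and it joins the two ends of the chain. N8-C5 drops to a single bond. C6-C3 drops to a single bond. C2-C6 rises to a double bond. In the reactant N8 carries a formal positive charge and C2 a formal negative charge; the product carries neither. The aryl ring with its methoxy group stays on N8, and the methyl group stays on C6. The product holds a five-membered ring with one nitrogen in it.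

The step drawn here, read from left to right, is a 1,5-electrocyclisation of a C-vinyl azomethine ylide.

That much comes from the structures alone. What remains open is a set of questions. How high is the climb from reactant to saddle point? From which point is it counted, and in which kind of energy? Does the figure stay put when the same geometries go to other levels of theory? And where does the path end?

A figure means something only with its convention, and here is ours: barriers are counted from the reactant at its lowest located minimum; unless something else is named they are given in electronic energy, in the gas phase, at ωB97M-V/def2-TZVP//B3LYP-D3(BJ)/def2-SVP. On that convention, the calculation has the step crossing an 8.8 kcal/mol barrier in electronic energy above the reactant at its lowest located minimum at ωB97M-V/def2-TZVP//B3LYP-D3(BJ)/def2-SVP in the gas phase.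

Now keep the saddle point and both minima exactly where they are. In the calculation, the barrier in electronic energy above the reactant at its lowest located minimum in the gas phase, always with the saddle point and the minima on both sides as optimised at B3LYP-D3(BJ)/def2-SVP, comes to 8.8 kcal/mol at B3LYP-D3(BJ)/def2-SVP, 9.0 kcal/mol at M06-2X/6-311+G(d,p), 9.4 kcal/mol at ωB97X-D/6-311+G(d,p) and 8.8 kcal/mol at ωB97M-V/def2-TZVP.

Take the comparisons one at a time. Here is one of them: from B3LYP-D3(BJ)/def2-SVP to M06-2X/6-311+G(d,p)//B3LYP-D3(BJ)/def2-SVP the barrier, counted from the reactant at its lowest located minimum, moves by 0.2 kcal/mol, which counts as about the same; both barriers are in electronic energy in the gas phase. Next to it stands a second comparison: from B3LYP-D3(BJ)/def2-SVP to ωB97X-D/6-311+G(d,p)//B3LYP-D3(BJ)/def2-SVP the barrier, counted from the reactant at its lowest located minimum, moves by 0.6 kcal/mol, which counts as about the same; both barriers are in electronic energy in the gas phase.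

That leaves the other side of the saddle point, the product `COc1ccccc1N1C=C(C)CC1`. The step has a reaction energy of -47.6 kcal/mol in electronic energy between the minima at the two ends of the path at ωB97M-V/def2-TZVP//B3LYP-D3(BJ)/def2-SVP in the gas phase. The same step has a reaction energy of -43.6 kcal/mol in electronic energy between the minima at the two ends of the path at B3LYP-D3(BJ)/def2-SVP in the gas phase.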